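The question is to trace the step `[CH2:3]=[CH:9][O-:6].Br[C:10]1=[CH:5]CC[C:2]1=[O:8]>>Br[C:10]1=[C:2]([O-:8])CC[C@H:5]1[CH2:3][CH:9]=[O:6]` along its path from the reactant end to the product end, and to state where its transition state lies and how high its barrier stands.

Start with the two partners as drawn. In `[CH2:3]=[CH:9][O-:6]`, O6 is the anionic oxygen; it sits on C9, and C9 carries a double bond to the terminal methylene carbon C3. The second partner, `[O:8]=[C:2]1CC[CH:5]=[C:10]1Br`, is a five-membered ring. Its ketone carbon is C2, with O8 as the carbonyl oxygen. Next to C2 stands C10, which bears the bromine atom, and C10 is joined by a double bond to C5, a ring carbon with one hydrogen. Two ring methylene groups link C5 back to C2. C3 and C5 are the atoms that the drawn reaction joins.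

On the right of the arrow, C5 holds a side chain of C3 and C9 that ends in an aldehyde group with O6, O8 is the anionic oxygen on C2, and the bromine atom still stands on C10. Reading the two sides against each other, C3-C5 forms. In the open-chain partner, C3-C9 drops to a single bond and C9-O6 rises to a double bond. In the ring, C5-C10 drops to a single bond, C10-C2 rises to a double bond, and C2-O8 drops to a single bond.

As drawn, from left to right, this step is a Michael addition of an enolate or phenolate through carbon. Along the path the bonds change in one stage.

Following the path calls for its conventions. What follows is electronic energy at B3LYP-D3(BJ)/ma-def2-SVP (with p functions on hydrogen) in a conductor-like polarizable continuum model of dimethyl sulfoxide wherever nothing else is named, with each barrier counted from the complex of the two partners; the geometries were optimised in that medium too. The bond orders are of Wiberg's kind, in the IAO basis and the charges are IAO charges.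

The bond to look at along the path is C3-C5. At 1% of the stretch of the path in which the bonds change the electronic energy at B3LYP-D3(BJ)/ma-def2-SVP (with p functions on hydrogen) in a conductor-like polarizable continuum model of dimethyl sulfoxide is 0.5 kcal/mol above the complex of the two partners, with C3-C5 at 2.80 Å (bond order 0.08).

Where does the transition state lie? The transition state comes at 40% of the stretch of the path in which the bonds change.

How far has the bond change come there? Judged by how far the bond change has come at the transition state, 26% (under 40% early, over 60% late), the transition state is early; the per cent of the stretch says where it lies on the way, which is another measure.

How high is the barrier? The calculation places on this step a barrier in electronic energy above the complex of the two partners at B3LYP-D3(BJ)/ma-def2-SVP (with p functions on hydrogen) in a conductor-like polarizable continuum model of dimethyl sulfoxide that comes to 1.8 kcal/mol. Beside it stands a barrier in electronic energy above the complex of the two partners at ωB97M-V/def2-TZVP//B3LYP-D3(BJ)/ma-def2-SVP (with p functions on hydrogen) in a conductor-like polarizable continuum model of dimethyl sulfoxide that comes to 6.0 kcal/mol.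

C3 and C5 are the atoms to look at again, now on the product side of the transition state. At 49% of the stretch of the path in which the bonds change the electronic energy at B3LYP-D3(BJ)/ma-def2-SVP (with p functions on hydrogen) in a conductor-like polarizable continuum model of dimethyl sulfoxide is 1.5 kcal/mol above the complex of the two partners, with C3-C5 at 2.26 Å (bond order 0.37).

The point at 49% of that stretch is not the path's end: its energy stands 19.3 kcal/mol above the minimum at the product end of the path. Across the whole step the calculation finds a -17.8 kcal/mol reaction energy in electronic energy between the minima at the two ends of the path at B3LYP-D3(BJ)/ma-def2-SVP (with p functions on hydrogen) in a conductor-like polarizable continuum model of dimethyl sulfoxide.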